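Hydroxyl groups sit on both reacting carbon atoms in `O[C:2](O)=[O:9].C/[N:1]=[CH:6]\O>>C[N:1]1[C:2](O)(O)[O:9][C@H:6]1O`: two on C2 and one on C6. The steps of one class all share one pattern of changing bonds between the same elements; in this step a carbon-nitrogen bond forms, a carbon-oxygen bond forms, a carbon-nitrogen double bond becomes a single bond and a carbon-oxygen double bond becomes a single bond; the members are steps that start from two molecules, taken from a public data set and computed anew. The sorting looks at the changing bonds and at which of them share an atom, at nothing beyond in the molecules; the members hold up to 9 non-hydrogen atoms. C2 belongs to carbonic acid, `[O:9]=[C:2](O)O`, where it also carries the double bond to O9. C6 belongs to the second molecule, `C/[N:1]=[CH:6]\O`, where a double bond joins it to N1. Beside its hydroxyl group C6 bears one hydrogen atom, and N1 bears a methyl group. Two bonds form between the molecules, N1-C2 and C6-O9. In the same step C2-O9 drops to a single bond and C6-N1 drops to a single bond. At the saddle point the reacting atoms form a ring of four atoms. The product is one molecule with a four-membered ring, made of two carbon atoms, N1 and O9. C2 now bears two hydroxyl groups alongside N1 and O9, and C6 bears one hydroxyl group and one hydrogen atom alongside the same two ring atoms. N1 now has three single bonds, and C6 is drawn as a stereocentre. Electronic energies in the gas phase, barriers from the separated molecules; both levels on geometries from B3LYP-D3(BJ)/def2-SVP. This step's barrier reads 45.1 kcal/mol at B3LYP/def2-SVP and 40.1 kcal/mol at B3LYP-D3(BJ)/def2-SVP, a move by -5.0 kcal/mol. Its class, 88 steps computed alike, has a median of -4.7 kcal/mol for that change, with eight of ten from -5.9 kcal/mol to -3.9 kcal/mol: this step lies inside that span. For a next step of this class computed alike, add the class's median to its barrier at B3LYP/def2-SVP and allow 1.2 kcal/mol either way for the barrier at B3LYP-D3(BJ)/def2-SVP: the sum lay that near in eight of ten or more of the steps counted. This step's own barriers, 45.1 kcal/mol at B3LYP/def2-SVP and 40.1 kcal/mol at B3LYP-D3(BJ)/def2-SVP, differ by 5.0 kcal/mol; with the median added the sum reads 40.4 kcal/mol and misses by 0.3 kcal/mol: within the allowance. This step is itself among the 88 steps counted.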